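I keep seeing different barriers quoted for one and the same step, so which number is the barrier?

Let us take a single case and look at the structures, starting with the step as drawn: `C[C:8]1=[CH:1][C@H:7](c2ncco2)[O:9]1>>C[C:8](/[CH:1]=[CH:7]/c1ncco1)=[O:9]`. The reactant holds a four-membered ring with one oxygen in it. C8 carries a methyl group and is double-bonded to C1, which carries one hydrogen. C7 carries one hydrogen and an oxazole ring, joined through the carbon that lies between the ring's oxygen and nitrogen. O9 closes the ring by bridging C7 and C8. In the product, C8 and O9 form a methyl ketone, and C1 and C7 link that ketone to the same oxazole ring.

As drawn, from left to right, this step is a four-electron ring opening of a 2H-oxete.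

Reading across the arrow, O9-C7 breaks, O9-C8 rises to a double bond, C1-C7 rises to a double bond and C8-C1 drops to a single bond. How high is the climb to the saddle point of this change? How far does that number move with the kind of energy? What do other levels of theory and a surrounding solvent do to it?

We need a convention before any number: barriers are counted from the reactant at its lowest located minimum; unless something else is named they are given in electronic energy, in the gas phase, at ωB97M-V/def2-TZVP//B3LYP-D3(BJ)/def2-SVP. On that footing, the calculation finds a 24.3 kcal/mol barrier in electronic energy above the reactant at its lowest located minimum at ωB97M-V/def2-TZVP//B3LYP-D3(BJ)/def2-SVP in the gas phase.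

Now walk through the kinds of energy. The next entry is a 22.9 kcal/mol barrier in electronic energy with zero-point energy above the reactant at its lowest located minimum at ωB97M-V/def2-TZVP//B3LYP-D3(BJ)/def2-SVP in the gas phase. Then comes a 22.8 kcal/mol barrier in enthalpy above the reactant at its lowest located minimum at ωB97M-V/def2-TZVP//B3LYP-D3(BJ)/def2-SVP in the gas phase. The step to free energy brings a 23.1 kcal/mol barrier in free energy (harmonic, 1 atm) above the reactant at its lowest located minimum at ωB97M-V/def2-TZVP//B3LYP-D3(BJ)/def2-SVP in the gas phase. A different treatment of the soft vibrations gives a 22.8 kcal/mol barrier in free energy (low modes after Grimme, 1 atm) above the reactant at its lowest located minimum at ωB97M-V/def2-TZVP//B3LYP-D3(BJ)/def2-SVP in the gas phase.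

The standard state of a free energy for a dissolved species is the reference concentration at which each species is counted. Changing that reference gives a 23.1 kcal/mol barrier in free energy (harmonic, 1 M) above the reactant at its lowest located minimum at ωB97M-V/def2-TZVP//B3LYP-D3(BJ)/def2-SVP in the gas phase. The same change for the other treatment gives a 22.8 kcal/mol barrier in free energy (low modes after Grimme, 1 M) above the reactant at its lowest located minimum at ωB97M-V/def2-TZVP//B3LYP-D3(BJ)/def2-SVP in the gas phase.

Next, hold the structures fixed and vary the method. Keeping the structures of the saddle point and of the minima on both sides as B3LYP-D3(BJ)/def2-SVP gave them, the barrier in electronic energy above the reactant at its lowest located minimum in the gas phase is 19.1 kcal/mol at B3LYP-D3(BJ)/def2-SVP, 26.5 kcal/mol at M06-2X/def2-TZVP, 23.4 kcal/mol at ωB97X-D/6-311+G(d,p) and 24.3 kcal/mol at ωB97M-V/def2-TZVP. Seen as a shift, in electronic energy in the gas phase, the change from B3LYP-D3(BJ)/def2-SVP to M06-2X/def2-TZVP//B3LYP-D3(BJ)/def2-SVP raises the barrier, counted from the reactant at its lowest located minimum, by 7.4 kcal/mol. Likewise, in electronic energy in the gas phase, the change from B3LYP-D3(BJ)/def2-SVP to ωB97X-D/6-311+G(d,p)//B3LYP-D3(BJ)/def2-SVP raises the barrier, counted from the reactant at its lowest located minimum, by 4.4 kcal/mol.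

The surrounding medium remains, and two solvents appear here, each with two continuum treatments. For the first solvent, going from the gas phase to a conductor-like polarizable continuum model of acetonitrile at B3LYP-D3(BJ)/def2-SVP, in electronic energy, lowers the barrier, counted from the reactant at its lowest located minimum, by 1.6 kcal/mol. Its second treatment tells us that going from the gas phase to the SMD (solvation model based on density) continuum model of acetonitrile at B3LYP-D3(BJ)/def2-SVP, in electronic energy, lowers the barrier, counted from the reactant at its lowest located minimum, by 1.3 kcal/mol. For the other solvent, going from the gas phase to a conductor-like polarizable continuum model of toluene at B3LYP-D3(BJ)/def2-SVP, in electronic energy, moves the barrier, counted from the reactant at its lowest located minimum, by 0.8 kcal/mol, which counts as about the same. Its second treatment tells us that going from the gas phase to the SMD (solvation model based on density) continuum model of toluene at B3LYP-D3(BJ)/def2-SVP, in electronic energy, moves the barrier, counted from the reactant at its lowest located minimum, by 0.6 kcal/mol, which counts as about the same.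

So each number is the barrier once you say what it counts. Where, finally, does the step lead?

The path ends with a reaction energy in electronic energy between the minima at the two ends of the path at ωB97M-V/def2-TZVP//B3LYP-D3(BJ)/def2-SVP in the gas phase that comes to -28.8 kcal/mol.

The step also shows a reaction energy in electronic energy between the minima at the two ends of the path at B3LYP-D3(BJ)/def2-SVP in the gas phase that comes to -34.4 kcal/mol.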